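A: Four bonds have to change in `Fc1ccccc1[C@H:9]1[CH2:6][CH:1]=[N:3]1>>Fc1ccccc1/[CH:9]=[N:3]/[CH:1]=[CH2:6]`: C6-C9 breaks, C6-C1 rises to a double bond, N3-C9 rises to a double bond, and C1-N3 drops to a single bond.

B: What does the left side look like?

A: A four-membered ring of three carbons and one nitrogen, with a carbon-nitrogen double bond inside it. The ring runs from C9 to C6, on to C1, on to N3 and back to C9. C9 carries the fluorophenyl group and one hydrogen, and it is a stereocentre as drawn.

B: And the right side?

A: The ring is gone. An open chain runs from C9 through N3 and C1 to C6. C9 and N3 are doubly bonded, as are C1 and C6, and a single bond joins N3 to C1.

B: Which atoms keep their neighbours?

A: N3 has C1 and C9 on both sides, and C1 has C6 and N3 on both sides. C6 is the atom that parts from C9, and it stands as the methylene end on the right. None of the changing bonds lies in the fluorophenyl ring, which stays on C9 throughout.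

B: Name the step.

A: The step drawn here, read from left to right, is a four-electron ring opening of a 1-azetine.

B: Before any numbers, what are the conventions?

A: Barriers are counted from the minimum at the reactant end of the path; unless something else is named they are given in electronic energy, in the gas phase, at B3LYP-D3(BJ)/def2-SVP. Also, by bond order is meant the Wiberg bond order in the IAO basis.

B: Then let us watch C6-C9, the ring bond between the methylene carbon and the carbon that bears the aryl group. How long is it partway along the path?

A: 25% into the stretch of the path in which the bonds change, the electronic energy at B3LYP-D3(BJ)/def2-SVP in the gas phase stands at 22.9 kcal/mol above the minimum at the reactant end of the path; C6-C9 is 1.96 Å long (bond order 0.76).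

B: Where does the transition state lie?

A: The transition state comes at 40% of the stretch of the path in which the bonds change. Judged by how far the bond changes have come, the transition state is central.

B: How high is it?

A: The calculation gives a barrier of 26.7 kcal/mol in electronic energy above the minimum at the reactant end of the path at B3LYP-D3(BJ)/def2-SVP in the gas phase, and beside it stands a barrier of 30.8 kcal/mol in electronic energy above the minimum at the reactant end of the path at ωB97M-V/def2-TZVP//B3LYP-D3(BJ)/def2-SVP in the gas phase.

B: How many stages does the path have?

A: The path has a single stage.

B: At which point does the breaking bond reach the middle of its change?

A: C6-C9 reaches half of its change at 44% of the stretch of the path in which the bonds change.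

B: And what do C6-C9 and the energy look like past the transition state?

A: 49% into the stretch of the path in which the bonds change, the electronic energy at B3LYP-D3(BJ)/def2-SVP in the gas phase stands at 25.5 kcal/mol above the minimum at the reactant end of the path; C6-C9 is 2.17 Å long (bond order 0.44).

B: Where does that point stand against the other end of the path?

A: The point at 49% of that stretch is not the path's end: its energy stands 37.6 kcal/mol above the minimum at the product end of the path. The step comes out with a reaction energy of -12.1 kcal/mol in electronic energy between the minima at the two ends of the path at B3LYP-D3(BJ)/def2-SVP in the gas phase.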